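Look at the groups around the reacting atoms in `CC(C(C)C)=[C:7]=[O:4].CO[C:8](C)=[C:9]=O>>CO[C@@:8]1(C)/[C:7](=C(/C)C(C)C)[O:4][C:9]1=O`. C7 is the central carbon of one ketene, with O4 as its oxygen, and the carbon next to C7 carries a methyl group and an isopropyl group. In the other ketene, C8 itself carries a methoxy group and a methyl group, and C9 is the central carbon beside it.

Which bonds have to change? You can read that from the drawing. C8-C7 forms and C9-O4 forms, while C8-C9 drops to a single bond and C7-O4 drops to a single bond. The product carries a four-membered ring. Outside that ring, C7 stays doubly bonded to the carbon with the methyl and isopropyl groups, and C9 keeps its own oxygen. The step drawn here, read from left to right, is a [2+2] cycloaddition of two ketenes to a 4-alkylidene beta-lactone (the diketene type).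

Where does the calculation come in? The saddle point and the minima on both sides were optimised at B3LYP-D3(BJ)/def2-SVP, and every other level you meet here is a single point on those geometries. That leaves two open questions for you. How high is the barrier of this step, and how far does that number differ from one level to another?

The level is B3LYP-D3(BJ)/def2-SVP in the gas phase and the energies are given in electronic energy, unless something else is named; a barrier is counted from the separated molecules. Take the shifts before the barriers. Going from B3LYP-D3(BJ)/def2-SVP to PBE0-D3(BJ)/def2-TZVP//B3LYP-D3(BJ)/def2-SVP, in electronic energy in the gas phase, raises the barrier, counted from the separated molecules, by 1.4 kcal/mol. And the remaining level? Going from B3LYP-D3(BJ)/def2-SVP to ωB97X-D/6-311+G(d,p)//B3LYP-D3(BJ)/def2-SVP, in electronic energy in the gas phase, raises the barrier, counted from the separated molecules, by 4.7 kcal/mol.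

Now you can ask for the barriers themselves, in the same order. The barrier in electronic energy above the separated molecules in the gas phase, always with the saddle point and the minima on both sides as optimised at B3LYP-D3(BJ)/def2-SVP, comes to 13.2 kcal/mol at B3LYP-D3(BJ)/def2-SVP, 14.5 kcal/mol at PBE0-D3(BJ)/def2-TZVP and 17.9 kcal/mol at ωB97X-D/6-311+G(d,p).

What about the two ends of the step, the pair of ketenes on one side and the ring on the other? Here you get a reaction energy of -43.6 kcal/mol in electronic energy between the separate, relaxed molecules of the two sides at B3LYP-D3(BJ)/def2-SVP in the gas phase. Next comes a reaction energy of -45.9 kcal/mol in electronic energy between the separate, relaxed molecules of the two sides at PBE0-D3(BJ)/def2-TZVP//B3LYP-D3(BJ)/def2-SVP in the gas phase. Finally you have a reaction energy of -44.6 kcal/mol in electronic energy between the separate, relaxed molecules of the two sides at ωB97X-D/6-311+G(d,p)//B3LYP-D3(BJ)/def2-SVP in the gas phase.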